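Bonds to make and break, with the labels as in `CO[C+]([CH:7]=[CH2:1])[C:8](F)=[CH2:4]>>COC1=[C:8](F)[CH2:4][CH2:1][CH+:7]1`. The step drawn here, read from left to right, is a 4 pi electrocyclic ring closure of a pentadienyl cation. C1-C4 is the new bond. C1-C7 drops to a single bond. C8-C4 drops to a single bond. Outright, nothing breaks: every atom keeps the neighbours it has, and C1 and C4 gain each other as a neighbour.

The reactant is an open-chain cation. Read along the chain, it runs C1, C7, an unlabelled central carbon, C8, C4: five carbons in a row. C1 is double-bonded to C7, and C8 is double-bonded to C4, one double bond on each side of the centre. The formal positive charge stands on the central carbon, and that carbon also bears a methoxy group through its oxygen. C7 carries one hydrogen. C8 carries a fluorine and no hydrogen. C1 and C4 are the two methylene ends of the chain, and these are the atoms that get joined; neither bears anything beyond its two hydrogens.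

The product is a five-membered ring of all five chain carbons, closed by C1-C4. C1 and C4 are now neighbouring ring methylene groups. C7, with its one hydrogen, now bears the formal positive charge. C8 keeps its fluorine and now has its double bond to the methoxy-bearing carbon, which carries no formal charge.

Electronic energies in the gas phase, barriers from the reactant at its lowest located minimum; both levels on geometries from B3LYP-D3(BJ)/def2-SVP. This step's barrier reads 19.8 kcal/mol at B3LYP-D3(BJ)/def2-SVP and 18.3 kcal/mol at ωB97M-V/def2-TZVP, a move by -1.5 kcal/mol. Over 87 steps of the class, computed alike, that change has a median of -2.1 kcal/mol; its middle eight tenths run from -4.3 kcal/mol to -0.3 kcal/mol: this step lies inside that span. What to allow for on a next step of this class computed alike: 2.2 kcal/mol around the barrier at B3LYP-D3(BJ)/def2-SVP with the class's median added, as in eight of ten or more of these steps. For this step too the sum came within the allowance: 17.7 kcal/mol, 0.6 kcal/mol from its barrier at ωB97M-V/def2-TZVP; taken as it is, the barrier at B3LYP-D3(BJ)/def2-SVP misses that at ωB97M-V/def2-TZVP by 1.5 kcal/mol; this step is one of the 87 steps counted.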